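I look at the drawing: `CO[C:6](=[O:9])[CH-:4][N+:7]#[C:1]C1CCC1>>CO[c:6]1[o:9][c:1](C2CCC2)[n:7][cH:4]1`. C1 carries a cyclobutyl group and is tied to N7 by a triple bond. N7 bears the formal plus charge. C4 sits next to N7, bears the formal minus charge and keeps its one hydrogen. C6 is the carbon of the ester group: it holds the methoxy group and O9, and it is bonded to C4. The chain O9, C6, C4, N7, C1 has five atoms, so joining its two ends closes a five-membered ring. The new bond is C1-O9. C6-O9 is double on the left and drops to a single bond in the ring. C4-C6 rises to a double bond. C1-N7 is triple on the left and double in the ring as drawn. The right side carries no formal charges.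

The step drawn here, read from left to right, is a ring closure of a C-acyl nitrile ylide to an oxazole.

Now the geometry. The saddle point and the minima on both sides were optimised at B3LYP-D3(BJ)/def2-SVP, and every other level is a single point on those geometries. How high is the barrier at each level? What reaction energy goes with each? How far does each barrier stand from the value at the geometry's own level? I fix my terms before I answer. The level is B3LYP-D3(BJ)/def2-SVP in the gas phase, the energies are given in electronic energy and a barrier is counted from the reactant at its lowest located minimum, unless something else is named.

I begin with the geometry's own level, where the calculation gives a barrier of 8.7 kcal/mol at B3LYP-D3(BJ)/def2-SVP in the gas phase, in electronic energy, above the reactant at its lowest located minimum. The next level brings a barrier of 9.2 kcal/mol at B3LYP/def2-SVP//B3LYP-D3(BJ)/def2-SVP in the gas phase, in electronic energy, above the reactant at its lowest located minimum. I turn to the other functional and write down a barrier of 9.4 kcal/mol at M06-2X/6-311+G(d,p)//B3LYP-D3(BJ)/def2-SVP in the gas phase, in electronic energy, above the reactant at its lowest located minimum. Its second basis set brings a barrier of 9.5 kcal/mol at M06-2X/def2-TZVP//B3LYP-D3(BJ)/def2-SVP in the gas phase, in electronic energy, above the reactant at its lowest located minimum. The list of barriers closes with a barrier of 8.3 kcal/mol at ωB97X-D/def2-TZVP//B3LYP-D3(BJ)/def2-SVP in the gas phase, in electronic energy, above the reactant at its lowest located minimum.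

Now the reaction energies, in the same order. I write down a -21.1 kcal/mol reaction energy at B3LYP-D3(BJ)/def2-SVP in the gas phase, in electronic energy, between the reactant and the product, each at its lowest located minimum. Beside it I put a -21.0 kcal/mol reaction energy at B3LYP/def2-SVP//B3LYP-D3(BJ)/def2-SVP in the gas phase, in electronic energy, between the reactant and the product, each at its lowest located minimum. Then comes a -27.0 kcal/mol reaction energy at M06-2X/6-311+G(d,p)//B3LYP-D3(BJ)/def2-SVP in the gas phase, in electronic energy, between the reactant and the product, each at its lowest located minimum. Then I note a -27.8 kcal/mol reaction energy at M06-2X/def2-TZVP//B3LYP-D3(BJ)/def2-SVP in the gas phase, in electronic energy, between the reactant and the product, each at its lowest located minimum. The calculation closes this list with a -26.6 kcal/mol reaction energy at ωB97X-D/def2-TZVP//B3LYP-D3(BJ)/def2-SVP in the gas phase, in electronic energy, between the reactant and the product, each at its lowest located minimum.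

That leaves the shifts, level by level, in the same order again.

With B3LYP-D3(BJ)/def2-SVP as the reference, B3LYP/def2-SVP//B3LYP-D3(BJ)/def2-SVP moves the barrier, counted from the reactant at its lowest located minimum, by no more than 0.5 kcal/mol, in electronic energy in the gas phase: the two values count as about the same.

I take the next one: with B3LYP-D3(BJ)/def2-SVP as the reference, M06-2X/6-311+G(d,p)//B3LYP-D3(BJ)/def2-SVP moves the barrier, counted from the reactant at its lowest located minimum, by no more than 0.7 kcal/mol, in electronic energy in the gas phase: the two values count as about the same.

Then the third: with B3LYP-D3(BJ)/def2-SVP as the reference, M06-2X/def2-TZVP//B3LYP-D3(BJ)/def2-SVP moves the barrier, counted from the reactant at its lowest located minimum, by no more than 0.8 kcal/mol, in electronic energy in the gas phase: the two values count as about the same.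

I finish with the fourth: with B3LYP-D3(BJ)/def2-SVP as the reference, ωB97X-D/def2-TZVP//B3LYP-D3(BJ)/def2-SVP moves the barrier, counted from the reactant at its lowest located minimum, by no more than 0.4 kcal/mol, in electronic energy in the gas phase: the two values count as about the same.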